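Both paths in this case start from the same two molecules. One is `C/[C:4](c1ccc(Cl)cc1)=[S+:8]\[O-:7]`, in which C4 carries a methyl group and a chlorophenyl ring and is bonded to S8, with O7 bonded to S8 in turn. The other is `FC(F)(F)[C:6]#[CH:9]`, an alkyne in which the terminal carbon C9 carries hydrogen and C6 carries the trifluoromethyl group. The chain C4, S8, O7 is a three-atom unit. Its two ends, C4 and O7, each take one alkyne carbon, and a ring of five atoms closes. The two carbons of the alkyne are different, so the unit can add in two orientations, and these are the fork.

One path, named substituted carbon at oxygen, is drawn `C/[C:4](c1ccc(Cl)cc1)=[S+:8]\[O-:7].FC(F)(F)[C:6]#[CH:9]>>C[C@:4]1(c2ccc(Cl)cc2)[S:8][O:7][C:6](C(F)(F)F)=[CH:9]1`. On it C4-C9 forms and O7-C6 forms, which places the carbon bearing the trifluoromethyl group on oxygen and gives `C[C@@]1(c2ccc(Cl)cc2)C=C(C(F)(F)F)OS1`. The other path, named substituted carbon at carbon, is drawn `C/[C:4](c1ccc(Cl)cc1)=[S+:8]\[O-:7].FC(F)(F)[C:6]#[CH:9]>>C[C@@:4]1(c2ccc(Cl)cc2)[S:8][O:7][CH:9]=[C:6]1C(F)(F)F`. On it C4-C6 forms and O7-C9 forms, which places the carbon bearing the trifluoromethyl group on C4 and gives `C[C@@:4]1(c2ccc(Cl)cc2)[S:8][O:7][CH:9]=[C:6]1C(F)(F)F`. On both paths C4-S8 drops to a single bond and C6-C9 drops to a double bond. Each path is one reaction step in the calculation, and at its transition state the reacting atoms form a ring of five atoms.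

Several things stay open. Where does charge stand on the alkyne carbons at each transition state? How high is each transition state? How evenly have the two new bonds come along on each path? How do the two products compare in reaction energy?

The saddle points need a convention of their own: bond orders are Wiberg bond orders in the IAO basis and charges are IAO charges, at B3LYP-D3(BJ)/def2-SVP. The transition state is early in both paths. Attention at each saddle point goes to the two alkyne carbons, the atoms that exchange their partners between the paths. Take the substituted carbon at oxygen path. Here C9 is the alkyne carbon that meets C4, and C6 is the one that meets O7. The optimised structure has C9 with a charge of -0.22 e at the transition state of the substituted carbon at oxygen path and C6 with a charge of -0.02 e. On the substituted carbon at carbon path the roles are exchanged: C6 meets C4, and C9 meets O7. Its saddle point has C6 with a charge of -0.19 e at the transition state of the substituted carbon at carbon path and C9 with a charge of -0.06 e.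

The heights of the two transition states come next. Barriers are counted from the separated molecules; unless something else is named they are given in electronic energy, in the gas phase, at ωB97M-V/def2-TZVP//B3LYP-D3(BJ)/def2-SVP. In the calculation, going from the substituted carbon at carbon path to the substituted carbon at oxygen path raises the barrier in electronic energy above the separated molecules at ωB97M-V/def2-TZVP//B3LYP-D3(BJ)/def2-SVP in the gas phase by 2.3 kcal/mol, from 17.1 kcal/mol to 19.4 kcal/mol. As for the two orientations, the substituted carbon at carbon path is favoured over the substituted carbon at oxygen path, of the paths computed.

What sets the two transition states apart? The forming bonds and the two ends of the three-atom unit are the place to begin. The two paths are about the same in the mean share of their change in bond order that the two forming bonds have made, the charge on C4 and the charge on O7, all at the transition state. A further measure of the two saddle points is their synchronicity, and here the synchronicity at the transition state of the substituted carbon at carbon path, 0.87, is smaller than that at the transition state of the substituted carbon at oxygen path, 0.95.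

The products are the next question. Each holds a ring of five atoms, with C6 and C9 in exchanged positions. For these two products, the reaction energy in electronic energy between the separate, relaxed molecules of the two sides at ωB97M-V/def2-TZVP//B3LYP-D3(BJ)/def2-SVP in the gas phase on the substituted carbon at carbon path, -54.4 kcal/mol, is lower than that on the substituted carbon at oxygen path, -51.8 kcal/mol. A second pair of barriers remains: the barrier in electronic energy above the separated molecules at B3LYP-D3(BJ)/def2-SVP in the gas phase on the substituted carbon at oxygen path, 10.4 kcal/mol, is higher than that on the substituted carbon at carbon path, 6.5 kcal/mol.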